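What do the reacting atoms of this step carry, and how far along its path does the saddle point lie compared with other steps of its class?

Start with the drawing: `C1COC([C:3]#[N+:6][S-:9])O1.COC(=O)[C:8]#[C:7]C(F)(F)F>>COC(=O)[c:8]1[c:3](C2OCCO2)[n:6][s:9][c:7]1C(F)(F)F`. On the left, the first molecule holds a chain of three atoms: C3, N6 and S9. C3 is joined to N6 by a triple bond, N6 bears a formal plus charge, and S9, at the other end of the chain, bears a formal minus charge. N6 and S9 carry no further groups. C3 carries one substituent, a ring carbon bonded to two oxygen atoms. The ring around that carbon has five members: the carbon itself, its two oxygen atoms and two methylene carbons.

The second molecule has C8 and C7 joined by a triple bond, and neither of these carbons carries hydrogen. C8 bears the methyl ester group, so its neighbour is a carbonyl carbon. C7 bears the trifluoromethyl group, so its neighbour is a carbon with three fluorine atoms.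

As drawn, from left to right, this step is a 1,3-dipolar cycloaddition of a nitrile sulfide to an alkyne.

Now follow the bonds. Two bonds form. C3-C8 joins the carbon end of the chain to the alkyne carbon that bears the ester group. S9-C7 joins the sulfur end of the chain to the alkyne carbon that bears the trifluoromethyl group. C3-N6 and C8-C7, both drawn as triple bonds on the left, go down in bond order, and each ends up as a bond of the new ring. Neither of them breaks.

On the right stands an isothiazole, and its drawing carries no formal charges. Its ring runs from C3 to N6, on to S9, then to C7 and C8, and back to C3. Each substituent stays on its own atom: the oxygen-bearing ring on C3, beside N6; the ester group on C8, between C3 and C7; and the trifluoromethyl group on C7, beside S9. Read around the ring, the three groups stand on three adjacent carbons.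

At B3LYP-D3(BJ)/def2-SVP in the gas phase: electronic energies, counted from the complex of the two partners; a bond's progress is the share made of its change in Wiberg bond order between the path's two ends. This step's barrier is 6.7 kcal/mol and its reaction energy -80.6 kcal/mol. The saddle point has C3-C8 at 2.43 Å (bond order 0.17) and S9-C7 at 2.61 Å (bond order 0.25). 17%: so far, on the mean, the two forming bonds have come at the saddle point; over 205 steps of the class, computed alike, the median is 18%, and the middle eight tenths run from 16% to 20%: this step lies at the lower edge of that span, within a point of its end. Up to a reaction energy of -75.4 kcal/mol, their median, these steps make up the more downhill half, with saddle points at a median of 17%; the other half at 19%: in this class the bonds have come less far at the saddle points of the more downhill steps; this step is of the more downhill half. Its class beside two others computed alike, in the order of their median reaction energies; each gives that median and the median of how far the bonds have come at the saddle points: this step's own class, 205 steps: -75.4 kcal/mol, 18%; 209 steps of the kind a four-electron ring opening of a 2H-oxete: -27.6 kcal/mol, 48%; 509 steps of the kind a Cope rearrangement: -2.0 kcal/mol, 49%. On a next step of this step's class allow for 2 points to either side of the class's median: eight of ten or more of its steps lie within that; less far the more downhill that next step is. For steps of this kind the more reliable ωB97M-V/def2-TZVP puts the reaction energy about 8 kcal/mol lower than B3LYP-D3(BJ)/def2-SVP does, which would make it about -89 kcal/mol for this step. At ωB97M-V/def2-TZVP the median reaction energy for this step's class would be about -83 kcal/mol in place of -75.4 kcal/mol.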